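What does it cost to make the one new bond in this step? I write the step down: `C(=O)(N(C[CH:7]=[CH2:9])c1[c:2]nc(nc1N1CCC(CC1)C)N1CCN(C)CC1)c1oc(cc1)C#N>>C1CN(CCN1C)c1n[c:2]2[C@H:7]([CH2:9])CN(C(c3oc(C#N)cc3)=O)c2c(n1)N1CCC(C)CC1`. As drawn, the step is a five-membered ring closure by an aryl radical on an allyl group.

I read the reactant. C2 is a ring carbon that carries no hydrogen and bears the unpaired electron. Its ring holds two nitrogens, and one of them is bonded to C2. The other neighbour of C2 is a ring carbon with an amide nitrogen on it. That nitrogen bears the allyl group and a carbonyl group on a furan ring with a cyano group. C7 is the inner carbon of the allyl double bond. C9 is its terminal methylene.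

Now the changes. C7-C2 forms. C9-C7 turns into a single bond. In the product, the unpaired electron stands on C9.

How far apart are C2 and C7 at the transition state? And what does C9-C7 look like there? I take the new bond now. The transition state has C7-C2 of length 2.24 Å at the saddle. I set beside it C7-C2 at 1.53 Å at the product end. Then I line up C9-C7 in three pictures: C9-C7 at 1.32 Å at the reactant end, C9-C7 at 1.35 Å at the saddle and C9-C7 at 1.48 Å at the path's end.

The geometry is done. How high is the climb, and where does the step finish? I need energies now, and barriers start from the starting minimum, as gas-phase free energy (Grimme's treatment of low modes, at 298 K and 1 atm). The origin of the coordinates and energies is a neural network potential named OrbMol v2. The computation finds a barrier of 7.3 kcal/mol. For the whole step I have a reaction energy of -24.5 kcal/mol, from one end of the path to the other. One initial conformer lies behind the barrier. The potential approximates ωB97M-V/def2-TZVPD.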